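Which bonds change in the step `[CH3:6][OH:3].N#Cc1cccc([N:2]=[CH2:9])c1>>[CH2:6]=[O:3].N#Cc1cccc([NH:2][CH3:9])c1`, and what sits at the reacting atoms? H6-C9 and H3-N2 have to be made, while H6-C6 and O3-H3 have to be broken. The step drawn here, read from left to right, is an uncatalysed transfer of two hydrogens from an alcohol to an imine. The alcohol is methanol, `[CH3:6][OH:3]`: C6 carries three hydrogens, H6 among them, and O3 carries H3. The imine is `[CH2:9]=[N:2]c1cccc(C#N)c1`: C9 is a methylene end with two hydrogens and no other substituent, joined by a double bond to N2. N2 has no hydrogen and is bonded to a carbon of a benzene ring, on which the cyano group stands meta to N2. C6-O3 rises to a double bond, and the first product is formaldehyde, `[CH2:6]=[O:3]`. C9-N2 drops to a single bond. The second product is the amine `[CH3:9][NH:2]c1cccc(C#N)c1`, in which C9 is a methyl carbon bearing the former H6, and N2 bears the former H3, C9 and the ring carbon.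

The geometries are those optimised in the gas phase, and a solvent model enters by single-point energies on them; barriers are told in electronic energy, at B3LYP-D3(BJ)/def2-SVP; barriers are heights above the separated molecules. This step's barrier stands at 17.0 kcal/mol in the gas phase and at 18.1 kcal/mol in a conductor-like polarizable continuum model of toluene; the shift with the change of medium is +1.1 kcal/mol. Across the 167 steps counted in this class, a median shift of +0.8 kcal/mol is found, and a span of +0.4 kcal/mol to +1.1 kcal/mol for eight of ten; this step is one of the counted; it lies at the upper edge of that span. Should a further step of the class come up, the barrier in the conductor-like model of toluene is estimated as the one in the gas phase plus 0.8 kcal/mol, the margin being 0.4 kcal/mol (so far does the span reach from its median); what the margin covers is the shift's spread among the counted steps, not a model's error. For the step at hand, 17.0 kcal/mol plus 0.8 kcal/mol gives 17.8 kcal/mol, and the calculation in the conductor-like model of toluene has 18.1 kcal/mol; the gap, 0.3 kcal/mol, lies inside the margin; with nothing added the gap would be 1.1 kcal/mol. On the same geometries the more reliable ωB97M-V/def2-TZVP gives this step a gas-phase barrier of 28.8 kcal/mol.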